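`O=[C:7]=[CH:2]Cl.O=[C:8]=[CH:4]Cl`

How far does the barrier to joining two ketenes move when the group on C2 is changed from chloro to ethyl? In the chloro member two molecules of `O=C=CCl` combine, as in `O=[C:7]=[CH:2]Cl.O=[C:8]=[CH:4]Cl>>O=[C:7]1[C@@H:2](Cl)[C:8](=O)[C@@H:4]1Cl`. In the ethyl member `CC[CH:2]=[C:7]=O` takes the place of the molecule that carries C2, as in `CC[CH:2]=[C:7]=O.O=[C:8]=[CH:4]Cl>>CC[C@@H:2]1[C:7](=O)[C@@H:4](Cl)[C:8]1=O`, and the other molecule, `O=C=CCl`, stays as it was. Two bonds form in the same step, C2-C8 and C7-C4. C2-C7 drops to a single bond, and C4-C8 drops to a single bond. The drawn product of either member is a four-membered ring with two carbonyl groups, their carbons opposite each other. The group that varies sits directly on a reacting atom: C2-C8 forms at C2 itself, and C7-C4 forms at C7, the neighbour of C2. The two reactions differ in this group and in nothing else. What happens to the barrier, and does the change at C2 reach both new bonds at the transition state?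

Unless something else is named, an energy here is an electronic energy at ωB97M-V/def2-TZVP on geometries from B3LYP-D3(BJ)/def2-SVP in the gas phase, and a barrier is counted from the separated molecules. In the calculation, from the ethyl member to the chloro member the barrier in electronic energy above the separated molecules at ωB97M-V/def2-TZVP//B3LYP-D3(BJ)/def2-SVP in the gas phase goes up by 4.7 kcal/mol, from 10.8 kcal/mol to 15.5 kcal/mol.

The bond to take up next is the one that forms at the varied atom, C2-C8. How long is it at each transition state? C2-C8 at the transition state of the chloro member, 1.80 Å, is longer than that bond at the transition state of the ethyl member, 1.71 Å. The other new bond, C7-C4, stands one atom away from the group. C7-C4 at the transition state of the chloro member, 2.77 Å, is longer than that bond at the transition state of the ethyl member, 2.70 Å. Distances alone leave open how far each bond has come in electronic terms. By bond order is meant the Wiberg bond order in the IAO basis, at B3LYP-D3(BJ)/def2-SVP. For C2-C8, the share of its change in bond order that C2-C8 has made at the transition state of the chloro member, 60%, is smaller than that at the transition state of the ethyl member, 70%. For C7-C4, the share of its change in bond order that C7-C4 has made at the transition state of the ethyl member, 13%, and that at the transition state of the chloro member, 11%, are about the same. Within the chloro member, C2-C8 is further along than C7-C4 at the transition state of the chloro member. Within the ethyl member the same question has its own answer: at the transition state of the ethyl member, C2-C8 is further along than C7-C4. Placed along the path, the transition state of the chloro member is early, while the transition state of the ethyl member is central.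

Where does each step end? The reaction energy in electronic energy between the separate, relaxed molecules of the two sides at ωB97M-V/def2-TZVP//B3LYP-D3(BJ)/def2-SVP in the gas phase for the ethyl member, -32.0 kcal/mol, and that for the chloro member, -32.5 kcal/mol, are about the same. The geometry calculation also gives each member a barrier of its own. The barrier in electronic energy above the separated molecules at B3LYP-D3(BJ)/def2-SVP in the gas phase for the ethyl member, 7.1 kcal/mol, is lower than that for the chloro member, 11.0 kcal/mol.

Does the C2-C8 distance at the transition state go along with the barrier here?

In this pair the lower barrier in electronic energy above the separated molecules at ωB97M-V/def2-TZVP//B3LYP-D3(BJ)/def2-SVP in the gas phase goes with the shorter C2-C8 distance at the transition state.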